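`C[C:3]#[N+:5][N-:6][C:8](c1ccc(Br)cc1)=[CH2:1]`

Which bonds are made and lost in this step, and what margin belongs to a further step of its class? A methyl group sits on C3, a bromophenyl ring with its bromine para to the point of attachment sits on C8, and C1 is a methylene end bearing two hydrogens. The reaction as drawn, with labels on the reacting atoms, is `C[C:3]#[N+:5][N-:6][C:8](c1ccc(Br)cc1)=[CH2:1]>>C[C:3]1=[N:5][N:6]=[C:8](c2ccc(Br)cc2)[CH2:1]1`. The step drawn here, read from left to right, is a 1,5-electrocyclisation of an N-vinyl nitrile imine. The reactant is an open chain running C3, N5, N6, C8, C1. C3 is triply bonded to N5, which carries a formal positive charge, and the neighbouring N6 carries a formal negative charge; C8 and C1 are joined by a double bond. The product is a ring of five atoms with its two nitrogens adjacent, and it carries no formal charges. The one new bond is C3-C1, which joins the two ends of the chain and closes that ring. On the product side no connection between atoms is gone. C3-N5 drops to a double bond. N6-C8 rises to a double bond. C8-C1 drops to a single bond. The comparison is of electronic energies in the gas phase; each reaction energy is taken between the reactant and the product, each at its lowest located minimum; both levels are run on one set of geometries, from B3LYP-D3(BJ)/def2-SVP. From M06-2X/def2-TZVP to ωB97M-V/def2-TZVP this step's reaction energy goes from -46.2 kcal/mol to -51.7 kcal/mol; the shift is -5.5 kcal/mol. For this class (133 counted steps), the same change of level shifts the reaction energy by -5.8 kcal/mol in the median, by -6.5 kcal/mol to -5.1 kcal/mol in eight of ten; among those counted, this step lies inside that span. For a further step of this class, the class's rule gives that step's reaction energy at ωB97M-V/def2-TZVP as the one at M06-2X/def2-TZVP less 5.8 kcal/mol; 0.7 kcal/mol is the margin (how far that span reaches from its median); the margin tells how well the one level can stand in for the other in this class, not how accurate either is. For this step the rule yields -46.2 kcal/mol less 5.8 kcal/mol, that is -52.0 kcal/mol; the calculation at ωB97M-V/def2-TZVP has -51.7 kcal/mol, 0.3 kcal/mol away, inside the margin.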